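A: How high is the barrier in this step?

B: Look at the drawing before we get to that. `CC1(C)[C@@H]2CC[C@@]1(c1nc(-c3ccncc3)no1)[C:7](=[O:6])C2.[MnH:5]<-1<-2(<-[P:4](C)(C)CC[NH:8]2CC[P:1]1(C)C)(<-[C-]#[O+])<-[C-]#[O+]>>CC1(C)[C@@H]2CC[C@@]1(c1nc(-c3ccncc3)no1)[C@H:7]([O-:6])C2.[Mn+:5]<-1<-2(<-[C-]#[O+])(<-[C-]#[O+])<-[NH:8](CC[P:1]1(C)C)CC[P:4]2(C)C`

A: Both geometries and energies were taken from a neural network potential named OrbMol v2.

B: What sits on the metal?

A: In the starting complex Mn5 holds two carbon monoxide ligands and an amine pincer with two dimethylphosphino arms. A hydrogen, H5, is bonded to Mn5 as well, and the pincer amine N8 carries H8.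

B: And the other partner?

A: It is a bridged bicyclic ketone with a gem-dimethyl bridge, whose carbonyl carbon C7 is bonded to O6. A ring carbon bonded to C7 bears an oxadiazole ring, and that ring carries a pyridyl group.

B: Which atoms move?

A: In the drawing C7-H5 forms while Mn5-H5 breaks.

B: What kind of step is it?

A: What happens here is a hydride transfer from manganese to a carbonyl carbon, which gives an ion pair.

B: The drawing leaves some things open. Do the two molecules meet before the step?

A: The two molecules make up a single complex at the start.

B: Which spin state does the complex take?

A: All three points were computed as singlets.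

B: What holds O6 after the step?

A: The step ends at an ion pair, in which O6 is held by H8 on N8.

B: Does H5 keep any tie to the metal after the step?

A: The drawing leaves it out, but at the end H5 is still held by Mn5 as well.

B: And the distances before and after the step?

A: Bond lengths at the start and the end are left out, as too few were checked.

B: What about the saddle point?

A: C7-H5 is 1.67 Å in the transition structure, and Mn5-H5 is 1.71 Å in the transition structure. At the saddle point O6···H8 measures 1.90 Å, and N8-H8 is 1.03 Å at the transition state. O6-C7 is 1.23 Å in the transition state. Mn5-N8 measures 2.15 Å in the transition structure. At the saddle point Mn5-P4 measures 2.27 Å, and Mn5-P1 is 2.27 Å at the transition state.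

B: Now the energies?

A: OrbMol v2 aims to copy ωB97M-V/def2-TZVPD, and a small network trained at this level on like steps corrected the electronic energies.

B: What do they leave aside?

A: Electronic energies include no zero-point energy, while a hydrogen moves in this step.

B: And the barrier?

A: Barriers count from the starting minimum, as gas-phase electronic energy. The step has an activation barrier of 12.1 kcal/mol. One arrangement and conformer of the partners was followed, and a lower one is not ruled out.

B: And the end of the step?

A: The end lies 4.9 kcal/mol above the start.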